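Problem as set: take the rearrangement `C[N:6](C)[CH2:1][N:3]=[C:5](N)N>>C[N:6](C)[C:5](N)(N)[N:3]=[CH2:1]`, in which the dimethylamino group changes its carbon. How high is the barrier above the reactant, and what is the reaction energy? The convention for the answer comes next.

The RGD1 data set reports no path followed from this saddle point at a DFT level; it assigned the saddle point to this reaction with a trained classifier. The saddle point and the energies are the set's: electronic energies at B3LYP-D3/TZVP in the gas phase, each side as the set optimised it. Ours, at B3LYP-D3(BJ)/def2-SVP on the set's geometries, are the bond orders (Wiberg, IAO basis) and the IAO charges.

Solution. I read the bonds off the drawn structures. In the reactant `C[N:6](C)[CH2:1][N:3]=[C:5](N)N`, N6 is bonded to the methylene carbon C1, C1 is bonded to N3, and N3 is doubly bonded to C5, which carries two amino groups. In the product `[CH2:1]=[N:3][C:5](N)(N)[N:6](C)C`, N6 is bonded to C5. So C1-N6 breaks and N6-C5 forms. C5-N3 drops to a single bond and C1-N3 rises to a double bond. The reacting atoms C1, N3, C5 and N6 make a ring of four atoms at the saddle point.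

How high would one put the barrier from the structures alone? The forecaster reasoned that a tight four-centre shift should cost a lot. It reasoned that the two amino groups should make C5 a reluctant acceptor for the incoming nitrogen, and that this should push the barrier up further. The forecaster thought the product should lie above the reactant, since the delocalisation around C5 would be given up. From that it expected a product-like saddle point, with the forming bond expected to be shorter than the breaking one.

For the climb the calculation gives a barrier of 65.6 kcal/mol above the reactant. On the barrier: the blind forecast of 44.0 kcal/mol for the barrier was 21.6 kcal/mol too low. For the balance between the two sides the calculation gives a 22.7 kcal/mol reaction energy. The way back has a reverse barrier of 42.9 kcal/mol above the product.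

Now the geometry of the four-membered ring. The calculation gives 2.22 Å for N6-C5 and 2.20 Å for C1-N6 at the transition state. On the forming bond: the forecast of 1.96 Å for N6-C5 was 0.26 Å too short. On the breaking bond: the forecast of 2.08 Å for C1-N6 was 0.12 Å too short, which counts as a hit. On how far each has come: N6-C5 stands at 32% of its change in bond order, and C1-N6 stands at 63% of its change in bond order. For where the saddle point sits, the calculation says that the transition state is central.

In short: a barrier of 65.6 kcal/mol above the reactant at B3LYP-D3/TZVP; a reaction energy of 22.7 kcal/mol at B3LYP-D3/TZVP.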